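`N[C:11]1([NH2:9])C[CH:13]1[CH:3]=[CH2:2]>>[H]/[N:9]=[C:11](/N)C/[CH:13]=[CH:3]/[CH3:2]` is the first reaction on our board, and `CC(C)(C)[C:7](=O)[C:10]#[N:12]>>CC(C)(C)[C:7](=O)[N+:12]#[C-:10]` is the second. Do the barriers of the two, the opening of a diamino vinylcyclopropane with a hydrogen passing from nitrogen to carbon and the turning of an acyl cyanide into the acyl isocyanide, lie close to each other, in electronic energy and in free energy alike?

We take the first reaction in turn and walk round its reactant `N[C:11]1([NH2:9])C[CH:13]1[CH:3]=[CH2:2]`. It is a cyclopropane: a ring of three carbons made of C11, an unlabelled methylene carbon and C13. C11 carries two amino groups. We label one of them, N9, and call one of its hydrogens H9; the other amino group keeps both hydrogens and goes through untouched. C13 carries one hydrogen and a vinyl group, with C3 joined to the ring and C2 at the open methylene end. Now we follow the marker. N9-H9 breaks, C2-H9 forms, and the ring bond C11-C13 breaks. Along the chain the drawn bonds shift: C11-N9 rises to a double bond, C13-C3 rises to a double bond, and C3-C2 drops to a single bond. If we trace the reacting atoms with a finger, H9, N9, C11, C13, C3, C2 and back to H9, they form a ring of six atoms at the transition state.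

What stands at the end is `[H]/[N:9]=[C:11](/N)C/[CH:13]=[CH:3]/[CH3:2]`. The cyclopropane is gone and the carbon skeleton is an open chain. C11 is now the carbon of an amidine, doubly bonded to N9, singly bonded to the untouched amino group and to the old ring methylene. C2, a methylene end at the start, is a methyl group, and the double bond of the chain sits between C13 and C3, drawn trans.

We move to the second reaction and its reactant `CC(C)(C)[C:7](=O)[C:10]#[N:12]`. This is an acyl cyanide. The carbonyl carbon C7 holds three things: the oxygen, a tert-butyl group and the cyano group, bound through its carbon C10, with N12 at the outer end. C7-C10 breaks and C7-N12 forms. The cyano group changes the atom by which it holds on to C7. The three reacting atoms C7, C10 and N12 form a ring of three atoms at the transition state. In the product `CC(C)(C)[C:7](=O)[N+:12]#[C-:10]` the group is an isocyanide: N12 is bound to C7 and carries a formal positive charge, C10 is the free end and carries a formal negative charge, and the bond between them is drawn triple on both sides of the arrow. The carbonyl oxygen and the tert-butyl group are drawn the same on both sides.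

Now we step back and look at both drawings. In each, every atom on the left of the arrow is found again on the right, and a bond to a carbon that carries a heteroatom is given up. Elsewhere they part. The diamine has a ring to open and the acyl cyanide has none. The diamine holds two nitrogens and no oxygen; the acyl cyanide holds one of each. The amidine is drawn without formal charges, the isocyanide with two. The bonds to hydrogen deserve a count. The diamine has ten: two on each amino group, two on the ring methylene, one on the ring carbon next to the vinyl group, and three on the vinyl group. The acyl cyanide has nine, all of them on the three methyl groups of the tert-butyl group. Sorting the two by the atoms that take part, in the first reaction a hydrogen is among the atoms whose bonds form or break, in the second reaction none is; both start from one molecule and end as one.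

All barriers here stand at ωB97M-V/def2-TZVP on geometries from B3LYP-D3(BJ)/def2-SVP in the gas phase; each barrier is counted from the minimum at the reactant end of the path. Zero-point and thermal terms come from a frequency calculation at B3LYP-D3(BJ)/def2-SVP, at 298.15 K. From electronic energy to free energy, the first reaction's barrier in kcal/mol reads 40.4 (electronic energy), 37.3 (zero-point energy added), 36.7 (enthalpy), 38.1 (free energy, harmonic, 1 atm), 38.0 (free energy, low modes after Grimme, 1 M). The barrier of the second reaction, kind by kind, in kcal/mol: 39.8 (electronic energy), 38.4 (with zero-point energy), 38.3 (enthalpy), 38.5 (free energy, harmonic, 1 atm), 38.6 (free energy, low modes after Grimme, 1 M). Moving the standard state from 1 atm to 1 M leaves both free-energy barriers as they are: in each reaction one species goes in and one saddle point comes out. The low modes' treatment after Grimme moves the first reaction's barrier by -0.1 and the second's by +0.1 kcal/mol in the last step, apart from the standard state.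

For the ring opening with its hydrogen shift and the cyano group turning round on the acyl carbon, in electronic energy and in free energy (low modes after Grimme, 1 M) alike the two barriers lie within 1.0 kcal/mol of each other. In the calculation, adding zero-point energy moves the first reaction's barrier by -3.1 and the second reaction's by -1.4 kcal/mol: the first reaction's step is the lower by 1.7 kcal/mol. Counted off the drawings, the bonds to hydrogen come next: the first reaction has ten modes above 2,500 cm-1 in the reactant and nine at the saddle point; the second has nine and nine; in both the first count equals the number of bonds to hydrogen atoms. Where the nitrogen-hydrogen bond of the diamine breaks and the methyl groups of the acyl cyanide are drawn alike on both sides, of the two zero-point steps the modes above 2,500 cm-1 give -5.4 in the first reaction and +0.2 kcal/mol in the second, 5.6 kcal/mol apart, the lower in the first reaction; all other modes together give +2.3 in the first and -1.6 kcal/mol in the second. As in 79 of 100 pairs of this kind, the reaction with a hydrogen among the atoms whose bonds form or break has the lower zero-point step. The modes above 2,500 cm-1 are the stretches of the bonds to hydrogen; in the first reaction the hydrogen whose bond breaks has no such stretch at the saddle point, and that stretch's zero-point energy comes off the barrier. Beside other shifts of a hydrogen from nitrogen to carbon, -3.1 kcal/mol is the first reaction's zero-point step; the 268 reactions from one molecule, where a hydrogen goes from nitrogen to carbon, have a median of -3.8, with the first tenth at -5.5 and the last at -2.9 kcal/mol: it lies between the two tenths. Among other rearrangements through a ring of three, -1.4 kcal/mol is the second reaction's zero-point step; the 665 reactions from one molecule with no hydrogen among the atoms whose bonds form or break, whose changing bonds close a ring of three, have a median of -1.8, with the first tenth at -2.6 and the last at -1.0 kcal/mol: it lies between the two tenths.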